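`CCC(=O)/[C:7](C)=[S+:6]/[O-:5].CS[CH:2]=[CH2:1]`

The bonds I have to make are C7-C1 and O5-C2, and the step as drawn is `CCC(=O)/[C:7](C)=[S+:6]/[O-:5].CS[CH:2]=[CH2:1]>>CCC(=O)[C@@:7]1(C)[S:6][O:5][C@@H:2](SC)[CH2:1]1`. Two bonds form. C7-S6 drops to a single bond. C1-C2 drops to a single bond. No drawn bond breaks outright. The step drawn here, read from left to right, is a 1,3-dipolar cycloaddition of a sulfine (a thiocarbonyl oxide) to an alkene. This sulfine has two forms, and this step starts from the one with the larger group on carbon across from the oxygen; its barrier and reaction energy count from that form alone.

Now the atoms, one partner at a time. In `CCC(=O)/[C:7](C)=[S+:6]/[O-:5]`, C7 carries a methyl group and a propanoyl group, and it is double-bonded to S6. S6 carries the positive formal charge and O5 the negative one. That gives me C7, S6 and O5 as a chain of three atoms. S6 and O5 are bonded to each other on both sides of the drawing. In `[CH2:1]=[CH:2]SC`, C1 is the methylene end of the double bond, and C2 carries the methylthio group. So C7 goes to C1, and O5 goes to C2. Each new bond ends on one of the two carbons of the alkene. Then the chain and the double bond are closed into one ring. The ring in `CCC(=O)[C@:7]1(C)[CH2:1][C@H:2](SC)[O:5][S:6]1` has five atoms: C7, S6, O5, C2 and C1. In that ring C7 has four neighbours: the methyl carbon, the carbonyl carbon, S6 and C1. C2 has the methylthio group, O5 and C1 as its neighbours, beside its hydrogen. C7 and C2 are stereocentres in the drawn product. The carbonyl group on C7 takes no part in the drawn bond changes. The transition state here is endo, with the carbonyl group on C7 s-trans to the reacting C7-S6 double bond.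

That is the drawing. Now the path itself. What follows is electronic energy at B3LYP-D3(BJ)/def2-SVP in the gas phase, with each barrier counted from the complex of the two partners, wherever nothing else is named. Bond orders are Wiberg bond orders in the IAO basis.

Where does the transition state lie? The transition state is reached at 29% of the stretch of the path in which the bonds change. I take C7-C1 and O5-C2 there: the point at 29% of the stretch of the path in which the bonds change has an electronic energy at B3LYP-D3(BJ)/def2-SVP in the gas phase of 15.8 kcal/mol above the complex of the two partners, with 1.91 Å for C7-C1 (bond order 0.57), 2.93 Å for O5-C2 (0.16). How high is the climb? The calculation gives a barrier of 15.8 kcal/mol above the complex of the two partners, in electronic energy at B3LYP-D3(BJ)/def2-SVP in the gas phase. Beside it stands a barrier of 21.3 kcal/mol above the complex of the two partners, in electronic energy at ωB97M-V/def2-TZVP//B3LYP-D3(BJ)/def2-SVP in the gas phase.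

How far have the bond changes come there? Judged by how far the bond changes have come at the transition state, 37% on average (under 40% early, over 60% late), the transition state is early; the per cent of the stretch says where it lies on the way, which is another measure.

Do the two new bonds change together or one after the other? Along the path O5-C2 lags behind C7-C1. C7-C1 reaches half of its change at 26% of the stretch of the path in which the bonds change, and O5-C2 reaches half of its change at 76% of that stretch. The path runs in two stages through a single transition state, with no minimum between them.

I turn to O5 and C2 once more: the point at 98% of the stretch of the path in which the bonds change has an electronic energy at B3LYP-D3(BJ)/def2-SVP in the gas phase of 16.9 kcal/mol below the complex of the two partners, with 1.56 Å for C7-C1 (bond order 0.96), 1.58 Å for O5-C2 (0.86). From the point at 98% of that stretch the energy has 10.3 kcal/mol yet to fall to the minimum at the product end of the path. The whole step carries a reaction energy of -27.2 kcal/mol between the minima at the two ends of the path, in electronic energy at B3LYP-D3(BJ)/def2-SVP in the gas phase.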